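`COC(=O)C[Se:5]C.C[C:1](=[O:7])[O:4][OH:6]`

Se5 in the selenide carries a methyl group and a methylene carbon, and that methylene carbon bears the methyl ester group. In the peracid, O6 carries H6 and is joined to O4; O4 is joined to C1, which also carries a methyl group and the doubly bonded O7. The step as drawn is `COC(=O)C[Se:5]C.C[C:1](=[O:7])[O:4][OH:6]>>COC(=O)C[Se@@:5](C)=[O:6].C[C:1]([OH:7])=[O:4]`. The step drawn here, read from left to right, is an oxidation of a selenide to the selenoxide by a peracid. On the product side stand two molecules: the selenoxide `COC(=O)C[Se@@:5](C)=[O:6]` and the carboxylic acid `C[C:1](=[O:4])[OH:7]`, which is acetic acid. O6 passes from O4 to Se5: O6-O4 breaks and Se5-O6 forms. H6 passes from O6 to O7: O6-H6 breaks and H6-O7 forms. C1-O7 drops to a single bond, and O4-C1 rises to a double bond. In the acid, O7 is the hydroxyl oxygen and O4 is the carbonyl oxygen. Se5 in the selenoxide bears three groups, the methyl group, the methylene carbon and O6, with the bond to O6 drawn double and a defined configuration drawn at selenium. The geometries come from B3LYP-D3(BJ)/def2-SVP and stay the same at both levels; each reaction energy is taken between the separate, relaxed molecules of the two sides; the comparison is of electronic energies in the gas phase. This step's reaction energy is -24.5 kcal/mol at B3LYP-D3(BJ)/def2-SVP and -29.3 kcal/mol at ωB97M-V/def2-TZVP; that is a shift of -4.8 kcal/mol. Among the 36 steps counted for this class, shifts run from -6.0 kcal/mol to -4.1 kcal/mol in eight cases of ten, with a median of -5.4 kcal/mol; this step, one of those counted, lies inside that span. With a further step of this class in hand, its reaction energy at B3LYP-D3(BJ)/def2-SVP less 5.4 kcal/mol stands for the one at ωB97M-V/def2-TZVP, with a margin of 1.3 kcal/mol, that span's farthest reach from its median; the margin is on the shift between the two levels alone, not on how accurate either level is. This step by the rule: -24.5 kcal/mol less 5.4 kcal/mol comes to -29.9 kcal/mol; the calculation at ωB97M-V/def2-TZVP has -29.3 kcal/mol; the difference, 0.6 kcal/mol, is inside the margin.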